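The bonds to be made and the double bonds to be given up lie between the labelled atoms of `O=C1CC[N+:1](=[CH2:5])[N-:2]1.C[Se][CH:8]=[CH2:4]>>C[Se][C@H:8]1[N:2]2C(=O)CC[N:1]2[CH2:5][CH2:4]1`. As drawn, from left to right, this step is a 1,3-dipolar cycloaddition of an azomethine imine to an alkene. Two bonds have to form: C5-C4 and N2-C8. C5-N1 drops to a single bond, and C4-C8 drops to a single bond. The azomethine imine is a five-membered ring of N1, N2, a carbonyl carbon and two methylene carbons. N1 carries the formal positive charge and is double-bonded to C5, an exocyclic methylene carbon outside the ring. N2 carries the formal negative charge and is bonded to the carbonyl carbon. The alkene is methyl vinyl selenide: C4 is its terminal methylene carbon, and C8 bears one hydrogen and the methylseleno group. The product is drawn uncharged and has two five-membered rings that share both nitrogen atoms. The new ring contains N1, N2, C8, C4 and C5. In the product, C8 is a stereocentre bonded to selenium, hydrogen, N2 and C4. All barriers rest on electronic energies from B3LYP-D3(BJ)/def2-SVP; each barrier stands above the separated molecules; no structure was relaxed in a solvent model: each such model acts on the gas-phase geometries as they are. The path computed for this step runs through the endo saddle point, though the exo one is lower in energy. This step's barrier is 2.3 kcal/mol in the gas phase and 7.7 kcal/mol in a conductor-like polarizable continuum model of acetonitrile; the shift with the change of medium is +5.4 kcal/mol. Among the steps counted for the class, 221 in all, eight of ten shifts lie from +1.4 kcal/mol to +5.1 kcal/mol, around a median of +3.0 kcal/mol; this step, itself counted, lies above that span. If a further step of this class is in question, its barrier in the gas phase plus 3.0 kcal/mol stands for the one in the conductor-like model of acetonitrile, in most cases within 2.1 kcal/mol, the span's greatest distance from the median; the margin is as wide as the shift scatters in the class and says nothing of a model's accuracy; more than half of the median shift is margin here (2.1 kcal/mol of 3.0 kcal/mol): the direction carries to a further step, the size much less so. Carried out on this step, the rule gives 2.3 kcal/mol plus 3.0 kcal/mol, that is 5.3 kcal/mol, and the calculation in the conductor-like model of acetonitrile has 7.7 kcal/mol; the gap, 2.4 kcal/mol, lies outside the margin; without the 3.0 kcal/mol of the rule the gap is 5.4 kcal/mol.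

How often such an estimate holds was counted on some computed cases of the class; for further cases it may hold less often.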